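`C[Si-:4](C)[S@H+:5]C1(c2cccc(Cl)c2)CC1`

What does swapping the 3-chlorophenyl group for a pentafluorophenyl group do to this hydrogen shift from sulfur to silicon?

The bonds to make and break are Si4-H5 and S5-H5, and you can see them in the drawn reaction of the 3-chlorophenyl member, `C[Si-:4](C)[S@H+:5]C1(c2cccc(Cl)c2)CC1>>C[SiH:4](C)[S:5]C1(c2cccc(Cl)c2)CC1`. H5 starts on S5 and ends on Si4, while Si4 and S5 stay joined to each other. The formal charges of the reactant, negative on Si4 and positive on S5, are gone in the product as drawn. The pentafluorophenyl member goes the same way: `C[Si-:4](C)[S@@H+:5]C1(c2c(F)c(F)c(F)c(F)c2F)CC1>>C[SiH:4](C)[S:5]C1(c2c(F)c(F)c(F)c(F)c2F)CC1`.

Now let us find the place where the two differ. Both molecules carry a cyclopropane ring, and one carbon of that ring bears the aromatic ring. That same carbon is bonded to S5. The change lies out on the aromatic ring, with one chlorine atom in the one member and five fluorine atoms in the other. The varied group sits on no atom that gains or loses a bond, and it is bonded to none of them either: a carbon stands between the aromatic ring and S5.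

That leaves three questions open. Does a group placed this far out touch the barrier at all? What happens at the transition state, at S5-H5 and at Si4-H5? And where does the step end?

Take the barrier. To put energies on it, the level is ωB97M-V/def2-TZVP//B3LYP-D3(BJ)/def2-SVP in the gas phase, the energies are given in electronic energy and a barrier is counted from the reactant at its lowest located minimum, unless something else is named. For this pair, from the 3-chlorophenyl member to the pentafluorophenyl member the barrier in electronic energy above the reactant at its lowest located minimum at ωB97M-V/def2-TZVP//B3LYP-D3(BJ)/def2-SVP in the gas phase goes down by 1.3 kcal/mol, from 15.3 kcal/mol to 14.0 kcal/mol.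

Now the transition states. By bond order is meant the Wiberg bond order in the IAO basis, by charge the IAO charge, at B3LYP-D3(BJ)/def2-SVP. Start at the sulfur end, the end that carries the changed ring: how far has S5-H5 gone, and how far has Si4-H5 come? In the calculation, Si4-H5 and S5-H5 are about equally far along at the transition state of the 3-chlorophenyl member, and Si4-H5 and S5-H5 are about equally far along at the transition state of the pentafluorophenyl member. Set the two members side by side on those bonds and on the atoms that carry them, and the two members are about the same in the share of its change in bond order that Si4-H5 has made, the share of its change in bond order that S5-H5 has made, the charge on Si4, the charge on S5 and the charge on H5, all at the transition state.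

Where on the path does the saddle point stand? The transition state is central in both members.

And the end of the step? The reaction energy in electronic energy between the reactant and the product, each at its lowest located minimum at ωB97M-V/def2-TZVP//B3LYP-D3(BJ)/def2-SVP in the gas phase for the pentafluorophenyl member, -57.4 kcal/mol, is lower than that for the 3-chlorophenyl member, -55.8 kcal/mol.

One last look at the barriers, from the geometry calculation: the barrier in electronic energy above the reactant at its lowest located minimum at B3LYP-D3(BJ)/def2-SVP in the gas phase for the 3-chlorophenyl member, 10.5 kcal/mol, and that for the pentafluorophenyl member, 10.1 kcal/mol, are about the same.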